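In `OCC#[C:5][C:6]#[N:8]` the reacting atoms lie at one end of a chain. C5 is an alkyne carbon; its triple-bond partner carries a methylene group with a hydroxyl group on it. C6 is the carbon of the cyano group and is bonded to C5; N8 is the terminal nitrogen, bonded to C6 alone.

What has to change to reach `OCC#[C:5][N+:8]#[C-:6]`? There N8 is attached to C5 and bears a formal positive charge, and C6 is now the terminal atom with a formal negative charge. C5-C6 breaks and C5-N8 forms. The two-atom unit of C6 and N8 turns round at C5, while the alkyne, the methylene group and the hydroxyl group are drawn the same on both sides.

What does the saddle point look like? Both C6 and N8 are in contact with C5 there, and the reacting atoms form a ring of three atoms: C5, C6 and N8.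

How high is the climb to that ring, and how is it counted? For everything below, the level is B3LYP-D3(BJ)/def2-SVP in the gas phase and the energies are given in electronic energy, unless something else is named; a barrier is counted from the minimum at the reactant end of the path. For the turning of the unit at C5 the calculation gives a barrier of 66.7 kcal/mol in electronic energy above the minimum at the reactant end of the path at B3LYP-D3(BJ)/def2-SVP in the gas phase.

Where does the isocyanide end of the path lie against the cyano end? The calculation gives a reaction energy of 24.7 kcal/mol in electronic energy between the minima at the two ends of the path at B3LYP-D3(BJ)/def2-SVP in the gas phase.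

What happens to these two numbers when the dispersion term is left out of the same functional? The calculation then gives a barrier of 66.8 kcal/mol in electronic energy above the minimum at the reactant end of the path at B3LYP/def2-SVP//B3LYP-D3(BJ)/def2-SVP in the gas phase, and at B3LYP-D3(BJ)/def2-SVP, in electronic energy, the D3(BJ) dispersion term moves the barrier, counted from the minimum at the reactant end of the path, by 0.1 kcal/mol, which counts as about the same. For the two ends of the path it gives a reaction energy of 24.8 kcal/mol in electronic energy between the minima at the two ends of the path at B3LYP/def2-SVP//B3LYP-D3(BJ)/def2-SVP in the gas phase.

What does the other functional, with its other basis set, give? For the two ends the calculation gives a reaction energy of 25.1 kcal/mol in electronic energy between the minima at the two ends of the path at ωB97M-V/def2-TZVP//B3LYP-D3(BJ)/def2-SVP in the gas phase. For the climb it gives a barrier of 62.6 kcal/mol in electronic energy above the minimum at the reactant end of the path at ωB97M-V/def2-TZVP//B3LYP-D3(BJ)/def2-SVP in the gas phase. As for the shift, going from B3LYP-D3(BJ)/def2-SVP to ωB97M-V/def2-TZVP//B3LYP-D3(BJ)/def2-SVP, in electronic energy in the gas phase, lowers the barrier, counted from the minimum at the reactant end of the path, by 4.1 kcal/mol.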